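`C[C:8]1=[C:4](c2ccccc2F)[CH2:2][N:3]=[N:9][CH2:5]1`

Two groups mark the reactant, a methyl group on C8 and a fluorophenyl group on C4, and the whole change stands in the reaction as drawn: `C[C:8]1=[C:4](c2ccccc2F)[CH2:2][N:3]=[N:9][CH2:5]1>>C[C:8]([C:4](c1ccccc1F)=[CH2:2])=[CH2:5].[N:3]#[N:9]`. As drawn, from left to right, this step is a retro-Diels-Alder loss of dinitrogen from a 3,6-dihydropyridazine to a diene.

The ring of the reactant has six members, running C8, C4, C2, N3, N9, C5 and back to C8. C4 and C8 share the ring's carbon-carbon double bond, and N3 and N9 share its nitrogen-nitrogen double bond. C2 and C5 are methylene carbons, each carrying two hydrogens beside its two ring neighbours. C2 lies between C4 and N3, so the methylene next to the aryl-bearing carbon is bound to N3. C5 lies between C8 and N9, so the methylene next to the methyl-bearing carbon is bound to N9. The fluorine sits on the phenyl carbon next to the one bound to C4. The two alkene carbons of the ring thus carry different groups, and the two carbon-nitrogen bonds of the ring are inequivalent as drawn.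

Two bonds break in this step, C2-N3 and C5-N9, and the ring opens at both. No bond forms between atoms that are unbonded in the reactant: every other change is one of order between atoms already joined. C2-C4 rises to a double bond. C8-C5 rises to a double bond. C4-C8 drops to a single bond. N3-N9, a double bond in the ring, is the triple bond of dinitrogen in the product `N#N`. One molecule thus gives two, and the carbon skeleton leaves as the open-chain diene `[CH2:5]=[C:8](C)[C:4](=[CH2:2])c1ccccc1F`, in which C2 and C5 are the two methylene ends. The bonds of the phenyl ring and of the methyl group stand outside the list of changes. The methyl group and the fluorophenyl group stay on C8 and C4 throughout, and these two carbons become the inner carbons of the diene.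

Energies are electronic, at B3LYP-D3(BJ)/def2-SVP in the gas phase, counted from the minimum at the reactant end of the path; how far a bond has come means the share made of its change in Wiberg bond order between the path's two ends. The barrier comes to 11.6 kcal/mol, the reaction energy to -29.4 kcal/mol. The saddle point has C2-N3 at 1.80 Å (bond order 0.60) and C5-N9 at 1.89 Å (bond order 0.55). The 274 steps of its class, computed alike, have a median of 38% for how far the two breaking bonds have come at the saddle point, and eight of ten lie between 35% and 41%; here it is 40% on the mean: this step lies at the upper edge of that span, within a point of its end. Up to a reaction energy of -31.5 kcal/mol, their median, these steps make up the more downhill half, with saddle points at a median of 38%; the other half at 39%: within a point of each other: in this class the two halves do not part; this step is of the less downhill half. Three classes computed alike, in the order of their median reaction energies, each with that median and with the median of how far the bonds have come at its saddle points: this step's own class, 274 steps: -31.5 kcal/mol, 38%; 37 steps of the kind a transfer of two hydrogens from formic acid to an imine, drawn as one step: -17.3 kcal/mol, 50%; 46 steps of the kind a 1,3-shift of a silyl group from nitrogen to oxygen: +9.2 kcal/mol, 51%. In this step's class the bonds have come within 3 points of the class's median in eight of ten or more of the steps: so much to allow for on a next step of the class. On the same geometries the more reliable ωB97M-V/def2-TZVP gives this step a reaction energy of -34.5 kcal/mol. At ωB97M-V/def2-TZVP the median reaction energy for this step's class would be about -36 kcal/mol in place of -31.5 kcal/mol.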